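I write the reaction down: `FC(F)[CH2:6][OH:1].C1COC([CH:5]=[O:3])O1>>FC(F)[CH:6]=[O:1].C1COC([CH2:5][OH:3])O1`. I read the groups. C6 carries O1, H6 and a difluoromethyl group. H1 sits on O1. C5 is the aldehyde carbon, double-bonded to O3 and joined to a ring carbon flanked by two oxygens. That ring has five atoms. H6 is the hydrogen on carbon. H1 is the hydrogen on oxygen.

The step drawn here, read from left to right, is an uncatalysed transfer of two hydrogens from an alcohol to a carbonyl group.

I list the bonds. H6 leaves C6 and H6-C5 forms. H1 leaves O1 and H1-O3 forms. So H6-C6 breaks and O1-H1 breaks. Two bonds form and two break. C6-O1 rises to a double bond. C5-O3 drops to a single bond. I hold that list fixed.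

Now I hear the forecaster out. The forecaster reasoned that the difluoromethyl group should make H6 a poor hydride donor. It reasoned that this poor donor should raise the barrier. The forecaster expected an uphill exchange, with a transition state lying late. The forecaster judged the proton mobile and the hydride immobile. It reasoned that O3 should draw H1 across as the hydride approaches. It reasoned that the O1-H1 change should run ahead of the H6-C5 change. The forecaster pictured a path in two stages, an early proton shift and then a slow hydride slide.

I go to the path now. I fix my terms: the setting, unless another is named: electronic energy, B3LYP-D3(BJ)/def2-SVP, the gas phase, with a barrier measured from the complex of the two partners. For the bonds, bond orders are Wiberg bond orders in the IAO basis. H6 and H1 are the atoms to watch: the point at 3% of the stretch of the path in which the bonds change has an electronic energy at B3LYP-D3(BJ)/def2-SVP in the gas phase of 12.2 kcal/mol above the complex of the two partners, with 1.89 Å for H6-C5 (bond order 0.05), 1.69 Å for H1-O3 (0.09), 1.10 Å for H6-C6 (0.88), 0.98 Å for O1-H1 (0.77).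

Where does the transition state lie? The transition state lies at 57% of the stretch of the path in which the bonds change. I read H6-C5, H1-O3, H6-C6 and O1-H1 at that saddle: the point at 57% of the stretch of the path in which the bonds change has an electronic energy at B3LYP-D3(BJ)/def2-SVP in the gas phase of 30.9 kcal/mol above the complex of the two partners, with 1.34 Å for H6-C5 (bond order 0.45), 1.18 Å for H1-O3 (0.45), 1.34 Å for H6-C6 (0.46), 1.21 Å for O1-H1 (0.42). Position on the way now: the blind forecast that the transition state would be late does not hold: the four forming and breaking bonds have made 51% of their change in bond order at the transition state, on average: by that measure (under 40% early, over 60% late) it is central; where it lies on the way, in per cent of the stretch, is another measure.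

Do H6-C5 and H1-O3 change one after the other? Along the path H1-O3 and H6-C5 change together. On timing for O1-H1, the blind forecast that O1-H1 would change before H6-C5 along the path stays open: the calculation does not settle it. The forecast that the path would run in two stages does not hold: along the path the bonds change in one stage.

Now I want the height of the saddle. The calculation gives a 36.0 kcal/mol barrier at ωB97M-V/def2-TZVP//B3LYP-D3(BJ)/def2-SVP in the gas phase, in electronic energy, above the complex of the two partners. The path's own barrier is a 30.9 kcal/mol barrier at B3LYP-D3(BJ)/def2-SVP in the gas phase, in electronic energy, above the complex of the two partners. The blind forecast of 40.0 kcal/mol for the barrier in electronic energy above the complex of the two partners at B3LYP-D3(BJ)/def2-SVP in the gas phase was 9.1 kcal/mol too high.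

Then the path goes on beyond the point at 57% of the stretch of the path in which the bonds change: the energy there is still 27.4 kcal/mol above the minimum at the product end of the path. The whole step carries a 3.5 kcal/mol reaction energy at B3LYP-D3(BJ)/def2-SVP in the gas phase, in electronic energy, between the minima at the two ends of the path.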